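Take `C1CC([C:6](=[CH2:5])[CH2:9][O:7][C:1]#[N:4])C1>>C1CC([C:6]([CH2:5][N:4]=[C:1]=[O:7])=[CH2:9])C1`: N4-C5 has to form and O7-C9 has to break. As drawn, from left to right, this step is a [3,3]-sigmatropic rearrangement of an allylic cyanate or thiocyanate to an isocyanate or isothiocyanate.

Reading the drawing the way I read any substrate, O7 is bonded to the methylene carbon C9, and C9 is joined to C6. C6 carries the cyclobutyl ring, drawn alike on both sides, and a double bond to the methylene end C5. On its other side O7 is bonded to C1, which is triple-bonded to N4. So the new bond joins the nitrogen at one end of this chain to the methylene carbon at the other end. In the product, C6-C5 drops to a single bond and C9-C6 rises to a double bond. C1-O7 rises to a double bond as well, and N4-C1 is drawn double where the reactant has it triple.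

The saddle point and the minima on both sides were optimised at B3LYP-D3(BJ)/def2-SVP, and every other level here is a single point on those geometries. At the saddle point the reacting atoms form a ring of six atoms: N4, C5, C6, C9, O7 and C1. Two things are open for anyone planning around this step. How high is the barrier? And how much does that number differ from level to level for this one saddle point?

Unless the sentence names something else, read every energy as electronic energy at B3LYP-D3(BJ)/def2-SVP in the gas phase and every barrier as measured from the reactant at its lowest located minimum. For the climb from the reactant to the saddle point, the calculation gives a 16.4 kcal/mol barrier at B3LYP-D3(BJ)/def2-SVP in the gas phase, in electronic energy, above the reactant at its lowest located minimum. A single point with another basis set brings a 15.0 kcal/mol barrier at B3LYP-D3(BJ)/6-31G(d)//B3LYP-D3(BJ)/def2-SVP in the gas phase, in electronic energy, above the reactant at its lowest located minimum. A single point with another functional and another basis set brings a 20.6 kcal/mol barrier at ωB97M-V/def2-TZVP//B3LYP-D3(BJ)/def2-SVP in the gas phase, in electronic energy, above the reactant at its lowest located minimum.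

Now the product side of the step. Set against the reactant, the product `C=C(CN=C=O)C1CCC1` comes out with a -30.0 kcal/mol reaction energy at B3LYP-D3(BJ)/def2-SVP in the gas phase, in electronic energy, between the reactant and the product, each at its lowest located minimum. The single point with the other basis set returns a -27.2 kcal/mol reaction energy at B3LYP-D3(BJ)/6-31G(d)//B3LYP-D3(BJ)/def2-SVP in the gas phase, in electronic energy, between the reactant and the product, each at its lowest located minimum. The remaining single point returns a -26.3 kcal/mol reaction energy at ωB97M-V/def2-TZVP//B3LYP-D3(BJ)/def2-SVP in the gas phase, in electronic energy, between the reactant and the product, each at its lowest located minimum.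

What remains is the gap between each single-point barrier and the barrier from the optimisation level, taken in the same order. For the other basis set, with B3LYP-D3(BJ)/def2-SVP as the reference, B3LYP-D3(BJ)/6-31G(d)//B3LYP-D3(BJ)/def2-SVP gives a barrier, counted from the reactant at its lowest located minimum, that is 1.4 kcal/mol lower, in electronic energy in the gas phase. For the remaining single point, with B3LYP-D3(BJ)/def2-SVP as the reference, ωB97M-V/def2-TZVP//B3LYP-D3(BJ)/def2-SVP gives a barrier, counted from the reactant at its lowest located minimum, that is 4.2 kcal/mol higher, in electronic energy in the gas phase.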